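A: Which bonds form and which break in this step? `[Au+:6]<-1(<-[P:3](C)(C(C)(C)C)C(C)(C)C)<-[C:2](C)#[C:5]1c1cc(cc(c1[NH2:7])[OH:4])/C=C/C(=O)Nc1cccc(Cl)c1>>[Au:6](<-[P:3](C(C)(C)C)(C)C(C)(C)C)[C:5]1=[C:2]([NH2+:7]c2c(cc(cc21)/C=C/C(Nc1cccc(Cl)c1)=O)[OH:4])C`

B: By the drawing, C2-N7 forms while Au6-C2 breaks. OrbMol v2 (a neural network potential) produced energies and structures.

A: How do I read the links to gold in the drawing?

B: Arrows mark ligand atoms that lend electrons to the metal, and arrows from neighbouring carbons stand together for one side-on hold.

A: What sits on the metal?

B: At the start Au6 holds di-tert-butylmethylphosphine. Au6 also holds the alkyne C5-C2, which carries a methyl group on C2 and an aryl ring on C5. That ring bears the amine N7 on the neighbouring carbon and a hydroxyl group, O4, next to the amine. Further round, an alkene links the ring to an amide, and the amide nitrogen carries a chlorophenyl ring.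

A: What kind of step is this?

B: What happens here is the closure of a five-membered ring by a neighbouring heteroatom on a gold-bound alkyne. The end drawing shows an indole frame with Au6 on C5, a double bond C5-C2, the methyl group still on C2, and N7 as an ammonium nitrogen holding H7.

A: What is the total charge?

B: The complex is a cation with one charge, taken without a counterion.

A: How far has the new bond come along the path?

B: C2-N7 is 2.33 Å at the saddle and 1.52 Å in the second minimum.

A: And how does gold let go of C2?

B: Au6-C2 reads 2.74 Å at the saddle point, against 2.31 Å in the first minimum and 3.07 Å in the second minimum. At the saddle point Au6-C5 comes to 2.11 Å; it is 2.31 Å in the first minimum and 2.07 Å in the second minimum.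

A: What becomes of the alkyne?

B: At the transition state C5-C2 is 1.26 Å; it is 1.22 Å in the first minimum and 1.33 Å in the second minimum. In the first minimum the angle Au6-C5-C2 is 75°, at the transition state 106°, in the second minimum 128°.

A: And the line through phosphorus and gold?

B: The angle P3-Au6-C5 passes from 174° in the transition state to 178° in the second minimum.

A: Does H7 stay near O4?

B: At the transition state the contact H7···O4 stands at 2.6 Å; it is 2.3 Å in the first minimum and 2.9 Å in the second minimum.

A: Now the energies, please.

B: OrbMol v2 was fitted to ωB97M-V/def2-TZVPD, and a small network trained at that level on similar steps corrected its electronic energies. Zero-point energy is left out of the electronic energies. Barriers are counted from the starting minimum, in gas-phase electronic energy, save where noted. This step has a 13.3 kcal/mol barrier in electronic energy. The barrier belongs to one starting conformer. The end lies 7.3 kcal/mol below the start in electronic energy. That leaves a return barrier of 20.6 kcal/mol in electronic energy.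

A: And in free energy?

B: The step needs 13.7 kcal/mol as the free energy of activation at 298 K and one atmosphere (Grimme's treatment of low modes). The thermal terms stem from the uncorrected potential. The free energy of the step at 298 K comes to -2.8 kcal/mol. The earlier and later steps of the cycle were left out.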